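`Fc1ccc([C:7]#[N+:1][O-:4])cc1.C/[CH:2]=[CH:9]/Br`

On seeing the two structures, the forecaster thought of a dipole adding across a double bond. The dipole would be the aryl compound with its carbon, nitrogen and oxygen in a row. The forecaster pictured the two ends of that row, C7 and O4, joining the two alkene carbons in a single event.

The forecaster reasoned that neither the bromine nor the methyl group would do much to help the alkene along. It reasoned that an alkene substituted at both reacting carbons should react more slowly than a terminal one. The forecaster argued that the fluorophenyl ring, conjugated with the dipole, would steady the dipole a touch and so should add a touch to the barrier. From these points the forecaster expected a barrier in the usual range for additions of this kind to plain internal alkenes.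

For the geometry, the forecaster assumed that the dipole carbon would be the more strongly interacting end and that the oxygen would be the poorer partner. The new bond to C7 was therefore expected to be the shorter of the two at the saddle point, and the one to O4 was expected to be the longer. The forecaster judged that both contacts would still be long and that the saddle point should therefore come early on the path.

Now the structures themselves. Names come before anything else: partner A is `[O-:4][N+:1]#[C:7]c1ccc(F)cc1`, which bears N1, O4 and C7, and partner B is `C/[CH:2]=[CH:9]/Br`, which bears C2 and C9. As drawn, C7-C9 forms and O4-C2 forms, and the product `C[C@@H:2]1[O:4][N:1]=[C:7](c2ccc(F)cc2)[C@H:9]1Br` holds a five-membered ring that contains O4, N1, C7, C9 and C2. The methyl group stands on C2 and the bromine on C9. In the same event C7-N1 drops to a double bond and C9-C2 drops to a single bond.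

What does the optimised saddle point look like? The carbon-carbon contact comes out with C7-C9 measuring 2.21 Å at the transition state, against C7-C9 measuring 1.50 Å at the product end of the path. The blind forecast of 2.15 Å for C7-C9 at the transition state was 0.06 Å too short, which counts as a hit. At the oxygen end the calculation finds O4-C2 measuring 2.29 Å, against O4-C2 measuring 1.45 Å at the product end of the path. For this second contact, the blind forecast of 2.40 Å for O4-C2 at the transition state was 0.11 Å too long, which counts as a hit.

Lengths are one gauge of how far the bonds have come, and bond orders are another. A word on definitions: charges are IAO charges and bond orders are Wiberg bond orders in the IAO basis, at B3LYP-D3(BJ)/def2-SVP. By that gauge C7-C9 has made 30% of its change in bond order at the transition state, and O4-C2 has made 25% of its change in bond order. The old bonds can be read the same way, with a C7-N1 bond order of 2.05 and a C9-C2 bond order of 1.61. As to where the saddle point lies on the path, the blind forecast that the transition state would be early holds: this is an early transition state.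

That leaves the height of the climb. The convention for the energies: barriers are counted from the separated molecules; unless something else is named they are given in electronic energy with zero-point energy, in the gas phase, at PBE0-D3(BJ)/def2-TZVP//B3LYP-D3(BJ)/def2-SVP. Bending the two molecules into shape has its price, and the electronic distortion energy of partner B at B3LYP-D3(BJ)/def2-SVP in the gas phase, 6.0 kcal/mol, is smaller than that of partner A, 19.9 kcal/mol. Set against that cost is an electronic interaction energy of -16.4 kcal/mol between the two distorted partners at the transition state at B3LYP-D3(BJ)/def2-SVP in the gas phase. The computed result for the climb itself is a 13.1 kcal/mol barrier in electronic energy with zero-point energy above the separated molecules at PBE0-D3(BJ)/def2-TZVP//B3LYP-D3(BJ)/def2-SVP in the gas phase. On the height, the blind forecast of 13.0 kcal/mol for the barrier in electronic energy with zero-point energy above the separated molecules at PBE0-D3(BJ)/def2-TZVP//B3LYP-D3(BJ)/def2-SVP in the gas phase was 0.1 kcal/mol too low, which counts as a hit.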